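`C[C:5](C)=[NH:4].C/[CH:6]=[C:9](/C)N`

The bonds to make and to change join the labelled atoms N4, C5, C6 and C9: `C[C:5](C)=[NH:4].C/[CH:6]=[C:9](/C)N>>C[C:5]1(C)[NH:4][C:9](C)(N)[CH:6]1C`. The steps of one class all share one pattern of changing bonds between the same elements; in this step a carbon-carbon bond forms, a carbon-nitrogen bond forms, a carbon-carbon double bond becomes a single bond and a carbon-nitrogen double bond becomes a single bond; the members are steps that start from two molecules, taken from a public data set and computed anew. For the class it counts which bonds change and which of them share an atom, nothing else in the molecules; no member has more than 10 non-hydrogen atoms.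

The left-hand molecule is the imine of acetone: C5 bears two methyl groups and a double bond to N4, and N4 bears one hydrogen. The right-hand molecule is an enamine: C9 bears a methyl group, an amino group and a double bond to C6, and C6 bears a methyl group and one hydrogen. Both molecules are neutral and open-chain as drawn, and each brings one double bond to the step. C6-C5 forms between the hydrogen-bearing alkene carbon of the enamine and the imine carbon. C9-N4 forms between the amino-bearing alkene carbon and the imine nitrogen. C9-C6 drops to a single bond. C5-N4 drops to a single bond. The product is a four-membered ring of three carbons and one nitrogen, in which C5 bears two methyl groups, C6 a methyl group and a hydrogen, C9 a methyl group and the amino group, and N4 a hydrogen.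

On geometries from B3LYP-D3(BJ)/def2-SVP throughout: electronic energies in the gas phase, with barriers from the separated molecules. Between M06-2X/def2-TZVP and ωB97M-V/def2-TZVP this step's barrier moves by -1.3 kcal/mol: from 52.0 kcal/mol to 50.7 kcal/mol. For that change the class's median is -1.0 kcal/mol over 85 steps computed alike; eight of ten lie between -2.0 kcal/mol and -0.4 kcal/mol; this step lies inside that span. For a next step of this class computed alike: add the class's median to the barrier at M06-2X/def2-TZVP and allow for 1.0 kcal/mol: in eight of ten or more of these steps the sum lay that near the barrier at ωB97M-V/def2-TZVP. Taken as it is, this step's barrier at M06-2X/def2-TZVP misses the one at ωB97M-V/def2-TZVP by 1.3 kcal/mol; with the median added it reads 51.0 kcal/mol and misses by 0.3 kcal/mol: within the allowance. This step is itself among the 85 steps counted.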